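In `C/[N:4]=[C:9](\O)[N:1]=[C:3](C)C>>C[N:4]1[C:3](C)(C)[N:1]=[C:9]1O`, the one bond to be made is C3-N4; none is broken outright, and C3-N1, C9-N1 and C9-N4 change their order. Its class: steps of two public data sets, computed anew, in which bonds between the same elements form, break and change their order in the same pattern.

The reactant is an open chain with a backbone that runs N4, C9, N1, C3: a double bond from N4 to C9, a single bond from C9 to N1, and a double bond from N1 to C3. N1 links the two carbon-nitrogen double bonds and carries no substituent. N4 carries one methyl group. C9 carries a hydroxyl group, and that hydroxyl keeps its hydrogen through the step. C3 carries two methyl groups. Neither nitrogen has a hydrogen on it. The molecule is neutral, with no formal charge on any atom.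

No other molecule takes part. Reactant and product are isomers, and both have one hydroxyl group and three methyl groups. The two ends of the backbone are N4 and C3, and these are the atoms that have to meet.

C3-N4 forms between those two ends. C3-N1 drops to a single bond. C9-N4 drops to a single bond. C9-N1 rises to a double bond. At the saddle point the reacting atoms form a ring of four atoms.

The product is a four-membered ring of two carbons and two nitrogens. In it, C3 bears its two methyl groups and both nitrogens, N4 bears three single bonds, and the hydroxyl group stays on C9, the ring carbon of the one remaining double bond.

On geometries from B3LYP-D3(BJ)/def2-SVP throughout: electronic energies in the gas phase, with barriers from the minimum at the reactant end of the path. -0.4 kcal/mol: by so much this step's barrier moves from B3LYP/def2-SVP, 35.0 kcal/mol, to B3LYP-D3(BJ)/def2-SVP, 34.6 kcal/mol. Its class, 33 steps computed alike, has a median of -0.2 kcal/mol for that change, with eight of ten from -0.5 kcal/mol to +0.1 kcal/mol: this step lies inside that span. A small median move, -0.2 kcal/mol: what counts on a next step of this class computed alike is the allowance, 0.3 kcal/mol around the barrier at B3LYP/def2-SVP with the median added: it held in eight of ten or more of these steps. For this step the sum is 34.8 kcal/mol and the barrier at B3LYP-D3(BJ)/def2-SVP 34.6 kcal/mol: 0.2 kcal/mol apart, within the allowance; with nothing added the two barriers lie 0.4 kcal/mol apart; this step is itself among the 33 steps counted.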